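`CC[N:8]=[N+:1]=[N-:6].COCC[C:3]#[CH:4]>>CC[n:8]1[n:1][n:6][c:3](CCOC)[cH:4]1`

`CC[N:8]=[N+:1]=[N-:6].FC(F)(F)OC[C:3]#[CH:4]>>CC[n:8]1[n:1][n:6][c:3](COC(F)(F)F)[cH:4]1`

Read from left to right, both reactions drawn here are of one class: each is a 1,3-dipolar cycloaddition of an azide to an alkyne.

One group separates the two alkynes: a methoxymethyl group in the methoxymethyl member stands where a trifluoromethoxy group stands in the trifluoromethoxy member. In each alkyne the changed group is attached to a methylene carbon, and this methylene is bonded to C3. The changed group therefore holds no reacting atom and stands on the carbon next to C3, an atom that forms a new bond. C3 is one end of the carbon-carbon triple bond; C4, the other end, carries a hydrogen. The partner in both members is ethyl azide, `CC[N:8]=[N+:1]=[N-:6]`, a chain of three nitrogen atoms: N8 bears the ethyl group, N1 is the central atom with the formal positive charge, and N6 is the terminal atom with the formal negative charge. In both reactions two bonds form, N8-C4 and N6-C3, and no bond breaks as drawn. Each product is a triazole, a ring of five atoms running N8, N1, N6, C3, C4. The ethyl group stays on N8, the hydrogen on C4 and the side chain on C3.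

The two barriers have one kind of zero: the separated molecules; a gap is called only where it is larger than 1.0 kcal/mol; the numbers compared are barriers at B3LYP-D3(BJ)/def2-SVP in the gas phase; both kinds of energy are asked on one set of geometries, optimised at B3LYP-D3(BJ)/def2-SVP, with the harmonic frequencies from there; a free energy here means 298.15 K and an ideal gas at 1 atm for every molecule; two freely moving molecules have become one body at the saddle point, which trades translation and rotation for vibration, and the free energy counts this trade where the electronic energy does not.

In electronic energy the calculation gives 16.0 kcal/mol for the methoxymethyl member and 11.1 kcal/mol for the trifluoromethoxy member; between the two lies a gap of 4.9 kcal/mol, the trifluoromethoxy member being the lower.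

For the methoxymethyl member the barrier in free energy is 28.5 kcal/mol, for the trifluoromethoxy member it is 22.9 kcal/mol; the trifluoromethoxy member's is the lower by 5.6 kcal/mol.

Going from electronic energy to free energy, the barrier of the methoxymethyl member moves by +12.5 kcal/mol, that of the trifluoromethoxy member by +11.8 kcal/mol; the trifluoromethoxy member's barrier less the methoxymethyl member's makes a gap of -4.9 kcal/mol before the change and of -5.6 kcal/mol after, a move of 0.7 kcal/mol.

Among 420 counted pairs that 327 reactions of the class form, the same change of the kind of energy moves a barrier by 12.5 kcal/mol in the median and a pair's gap by 0.5 kcal/mol, sizes without sign; eight of ten gaps move by 1.0 kcal/mol or less; 226 of the pairs have a gap that is called in electronic energy: in free energy the order is kept in 165 of these, turned round in 3 and too close to call in 58; the count holds this pair too.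

When a further pair of the class is taken up, what the gap is in electronic energy serves as the estimate in free energy, and 1.0 kcal/mol is what eight of ten keep within; the barriers themselves move at least twice as far: 12.5 kcal/mol in the median against 0.5 kcal/mol; these numbers are on the change of the kind of energy alone, not on how true the harmonic treatment is.

For this pair the gap's move is 0.7 kcal/mol: within the 1.0 kcal/mol of eight in ten; the trifluoromethoxy member has the lower barrier in electronic energy and in free energy alike: the order holds.

How often such an estimate holds was counted on some computed cases of the class; for further cases it may hold less often.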